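In `C[CH:2]=[CH2:7].N[CH2:5][N:3]=[C:9]=O>>C[CH:2]([N:3]1[C:9](=O)[CH:5]1N)[CH3:7]`, three bonds have to form, C7-H5, C9-C5 and C2-N3, and one has to break, C5-H5. C9-N3 drops to a single bond, and C2-C7 drops to a single bond as well. Read off the drawn structures, H5 moves from C5, the carbon that carries the amino group, to C7, the methylene end of the propene. The isocyanate nitrogen N3 bonds to C2, the alkene carbon that carries the methyl group, and the isocyanate carbon C9 bonds to C5. The product holds a three-membered ring of N3, C9 and C5, with the carbonyl oxygen on C9, the amino group on C5 and an isopropyl group on N3.

How are the reacting atoms connected at the saddle point? They form a ring of six atoms, which runs from C2 through N3, C9, C5, H5 and C7 and back to C2. This saddle point and the minima on both sides were optimised at B3LYP-D3(BJ)/def2-SVP in the gas phase. Every other level named below is a single point on those geometries.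

How high does the saddle point lie? Unless something else is named, an energy here is an electronic energy at B3LYP-D3(BJ)/def2-SVP in the gas phase, and a barrier is counted from the separated molecules. On that footing, the step has a barrier of 54.5 kcal/mol in electronic energy above the separated molecules at B3LYP-D3(BJ)/def2-SVP in the gas phase.

How far does this number differ from level to level? The first single point yields a barrier of 60.0 kcal/mol in electronic energy above the separated molecules at B3LYP/def2-SVP//B3LYP-D3(BJ)/def2-SVP in the gas phase. In electronic energy in the gas phase, the change from B3LYP-D3(BJ)/def2-SVP to B3LYP/def2-SVP//B3LYP-D3(BJ)/def2-SVP raises the barrier, counted from the separated molecules, by 5.5 kcal/mol.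

Two single points remain. What does the next one assign to this saddle point? It returns a barrier of 63.1 kcal/mol in electronic energy above the separated molecules at M06-2X/def2-TZVP//B3LYP-D3(BJ)/def2-SVP in the gas phase. In electronic energy in the gas phase, the change from B3LYP-D3(BJ)/def2-SVP to M06-2X/def2-TZVP//B3LYP-D3(BJ)/def2-SVP raises the barrier, counted from the separated molecules, by 8.6 kcal/mol.

And what does the remaining one assign to it? It delivers a barrier of 63.2 kcal/mol in electronic energy above the separated molecules at ωB97M-V/def2-TZVP//B3LYP-D3(BJ)/def2-SVP in the gas phase. In electronic energy in the gas phase, the change from B3LYP-D3(BJ)/def2-SVP to ωB97M-V/def2-TZVP//B3LYP-D3(BJ)/def2-SVP raises the barrier, counted from the separated molecules, by 8.7 kcal/mol.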